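The azide `N#CC[N:3]=[N+:9]=[N-:1]` has three nitrogens in a row: N3 carries a cyanomethyl group, N9 stands in the middle with a formal positive charge, and N1 is a bare terminal nitrogen with a formal negative charge. The alkene `N#C[C:6](C#N)=[CH2:2]` has a carbon-carbon double bond between C6, which bears two cyano groups, and C2, a methylene end with two hydrogens. The two ends of the alkene differ, so the azide can add to them in two ways.

On the path called substituted carbon at terminal nitrogen, `N#CC[N:3]=[N+:9]=[N-:1].N#C[C:6](C#N)=[CH2:2]>>N#CC[N:3]1[N:9]=[N:1][C:6](C#N)(C#N)[CH2:2]1`, N3-C2 and N1-C6 form, and the product is `N#CCN1CC(C#N)(C#N)N=N1`. On the path called substituted carbon at substituted nitrogen, `N#CC[N:3]=[N+:9]=[N-:1].N#C[C:6](C#N)=[CH2:2]>>N#CC[N:3]1[N:9]=[N:1][CH2:2][C:6]1(C#N)C#N`, N3-C6 and N1-C2 form, and the product is `N#CC[N:3]1[N:9]=[N:1][CH2:2][C:6]1(C#N)C#N`. Each product contains a five-membered ring of three nitrogens and two carbons. In each, C2-C6 drops to a single bond and N3-N9 drops to a single bond. The two products differ in which ring nitrogen is bonded to the carbon with the two cyano groups.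

The forecaster reasoned that the two cyano groups on C6 would make the alkene the acceptor and the azide the donor. The decisive interaction should be the one between the filled orbital of the azide and the empty orbital of the alkene. The forecaster thought that the filled orbital would be concentrated on N3, the more nucleophilic end. The forecaster expected that the cyano groups would draw the empty orbital toward C2. The best-matched transition state should therefore join N3 to C2 and leave C6 to bond with N1. The forecaster argued that the other mode of addition would put the doubly substituted carbon next to the nitrogen bearing the cyanomethyl group. The forecaster judged that this placement and the orbital match would point the same way. The forecaster expected that the substituted carbon at terminal nitrogen path would have the lower barrier and that the gap would be clear.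

For the energies, unless something else is named, barriers are counted from the separated molecules and given in electronic energy, in the gas phase, at ωB97M-V/def2-TZVP//B3LYP-D3(BJ)/def2-SVP. Concerning the ordering of the two paths, the blind forecast that the substituted carbon at terminal nitrogen path would have the lower barrier holds: the barrier in electronic energy above the separated molecules at ωB97M-V/def2-TZVP//B3LYP-D3(BJ)/def2-SVP in the gas phase on the substituted carbon at terminal nitrogen path, 16.1 kcal/mol, is lower than that on the substituted carbon at substituted nitrogen path, 19.4 kcal/mol. On the size of the gap, the blind forecast of 3.0 kcal/mol for the gap by which the substituted carbon at terminal nitrogen path would lie below the other, both barriers taken in electronic energy above the separated molecules at ωB97M-V/def2-TZVP//B3LYP-D3(BJ)/def2-SVP in the gas phase, came out 0.3 kcal/mol too small, which counts as a hit. In the calculation, the barrier in electronic energy above the separated molecules at ωB97M-V/def2-TZVP//B3LYP-D3(BJ)/def2-SVP in the gas phase of the substituted carbon at substituted nitrogen path lies 3.3 kcal/mol above that of the substituted carbon at terminal nitrogen path. The substituted carbon at terminal nitrogen path is favoured over the substituted carbon at substituted nitrogen path, of the paths computed. As a second reading of the barriers, the barrier in electronic energy above the separated molecules at B3LYP-D3(BJ)/def2-SVP in the gas phase on the substituted carbon at substituted nitrogen path, 13.2 kcal/mol, is higher than that on the substituted carbon at terminal nitrogen path, 10.5 kcal/mol. For the two products, the reaction energy in electronic energy between the separate, relaxed molecules of the two sides at ωB97M-V/def2-TZVP//B3LYP-D3(BJ)/def2-SVP in the gas phase on the substituted carbon at substituted nitrogen path, -20.9 kcal/mol, is higher than that on the substituted carbon at terminal nitrogen path, -22.1 kcal/mol.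

At the transition state of each path the reacting atoms form a ring of five atoms, with N3, N9, N1, C2 and C6 as its members. The transition state is early in both paths. For the analysis of these structures, the charges are IAO charges and the bond orders are of Wiberg's kind, in the IAO basis, at B3LYP-D3(BJ)/def2-SVP. The two paths are about the same in the mean share of their change in bond order that the two forming bonds have made, the charge on N3 and the synchronicity, all at the transition state. The next question concerns the charges on the carbons and on the terminal nitrogen of that ring. The calculation finds N1 with a charge of -0.07 e at the transition state of the substituted carbon at terminal nitrogen path, along with C2 with a charge of -0.18 e and C6 with a charge of -0.12 e. The rival transition state has N1 with a charge of -0.12 e at the transition state of the substituted carbon at substituted nitrogen path, along with C6 with a charge of -0.06 e and C2 with a charge of -0.21 e. The charge on N1 at the transition state of the substituted carbon at substituted nitrogen path, -0.12 e, is more negative than that at the transition state of the substituted carbon at terminal nitrogen path, -0.07 e. Does the charge on N1 at the transition state go along with the barrier in this pair?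

In this pair the lower barrier in electronic energy above the separated molecules at ωB97M-V/def2-TZVP//B3LYP-D3(BJ)/def2-SVP in the gas phase goes with the less negative charge on N1 at the transition state.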